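The first thought on seeing the structures goes to a trimethylsilyl group on an amide nitrogen and to the carbonyl oxygen of the same amide: `C[C:8](=[O:4])[N:2](c1ccoc1)[Si:6](C)(C)C>>C/[C:8]([O:4][Si:6](C)(C)C)=[N:2]\c1ccoc1`. The step drawn here, read from left to right, is a 1,3-shift of a silyl group from nitrogen to oxygen. In the drawn structures Si6-N2 breaks and Si6-O4 forms, while N2-C8 rises to a double bond and C8-O4 drops to a single bond. The furan ring stays attached to N2 and the methyl group stays on C8 on both sides of the arrow.

The forecaster pictured a concerted, intramolecular path. It reasoned that Si6 would swing across from N2 to O4 and that the saddle point would show silicon bound to both atoms at once. The forecaster thought that the closed ring of N2, C8, O4 and Si6 would set the height of the barrier, and it judged that silicon's readiness to accept a fifth contact would keep that height in check. The forecaster expected both partial bonds to be stretched beyond their normal lengths. It reasoned that Si6-N2 would be a little longer than Si6-O4 because oxygen would bind silicon more tightly. The forecaster concluded that the migrating group would stand about midway across, which would make the transition state central.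

On the leaving side the calculation starts from an Si6-N2 distance of 1.82 Å at the reactant end of the path. Next comes an Si6-N2 distance of 2.06 Å at the transition state; the forecast of 2.08 Å for Si6-N2 was 0.02 Å too long, which counts as a hit. The incoming side has an Si6-O4 distance of 2.01 Å. The forecast of 2.00 Å for Si6-O4 was 0.01 Å too short, which counts as a hit. The path closes on an Si6-O4 distance of 1.73 Å at the product end of the path.

Bond orders are Wiberg bond orders in the IAO basis and charges are IAO charges, at B3LYP-D3(BJ)/def2-SVP. The charges come next, atom by atom. The path opens with N2 with a charge of -0.44 e at the reactant end of the path and continues to N2 with a charge of -0.35 e at the transition state. The oxygen partner has O4 with a charge of -0.49 e at the reactant end of the path and O4 with a charge of -0.52 e at the transition state. The migrating silicon appears as Si6 with a charge of 1.20 e at the reactant end of the path and as Si6 with a charge of 1.21 e at the transition state.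

The question of how far each bond has travelled comes with the bond orders. The transition state carries an Si6-O4 bond order of 0.39 and an Si6-N2 bond order of 0.44. Alongside them stand an N2-C8 bond order of 1.45 and a C8-O4 bond order of 1.35. Si6-O4 has made 54% of its change in bond order, and Si6-N2 has made 42% of its change in bond order. The two forming and breaking bonds have made 48% of their change in bond order on average. The blind forecast that the transition state would be central holds: the saddle point is central.

The energies remain. Energies are given in free energy (harmonic, 1 M) at ωB97M-V/def2-TZVP//B3LYP-D3(BJ)/def2-SVP in the gas phase, unless something else is named, and a barrier is counted from the reactant at its lowest located minimum. For the step as a whole, the calculation arrives at a reaction energy in free energy (harmonic, 1 M) between the separate, relaxed molecules of the two sides at ωB97M-V/def2-TZVP//B3LYP-D3(BJ)/def2-SVP in the gas phase that comes to 1.2 kcal/mol. The barrier is the next question. Going from the gas phase to a conductor-like polarizable continuum model of acetonitrile at B3LYP-D3(BJ)/def2-SVP, in electronic energy, moves the barrier, counted from the reactant at its lowest located minimum, by 0.6 kcal/mol, which counts as about the same. Going from the gas phase to the SMD (solvation model based on density) continuum model of acetonitrile at B3LYP-D3(BJ)/def2-SVP, in electronic energy, moves the barrier, counted from the reactant at its lowest located minimum, by 0.1 kcal/mol, which counts as about the same. The climb itself remains. With the saddle point and the minima on both sides kept as optimised at B3LYP-D3(BJ)/def2-SVP, the barrier in free energy (harmonic, 1 M) above the reactant at its lowest located minimum in the gas phase comes to 18.3 kcal/mol at B3LYP-D3(BJ)/def2-SVP, 17.4 kcal/mol at B3LYP-D3(BJ)/6-31G(d), 17.9 kcal/mol at M06-2X/def2-TZVP, 19.1 kcal/mol at ωB97X-D/def2-SVP and 17.0 kcal/mol at ωB97M-V/def2-TZVP. The blind forecast of 23.0 kcal/mol for the barrier in free energy (harmonic, 1 M) above the reactant at its lowest located minimum at ωB97M-V/def2-TZVP//B3LYP-D3(BJ)/def2-SVP in the gas phase was 6.0 kcal/mol too high.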